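Take the two molecules in this reaction: at the saddle point, which hydrogen sits closer to its new partner? Here is the step as drawn: `C(=O)(c1c(cc(-c2ccc(cc2)OC)s1)NC(=O)NC(C)(C)[C@]([O-:1])([NH+:10]1CCCC1)OCC(F)(F)F)O.[nH:5]1[c:2](=[O:3])cccc1>>[N:10]1(CCCC1)[C@@](OCC(F)(F)F)([OH:1])C(C)(C)NC(Nc1c(C(=O)O)sc(c1)-c1ccc(cc1)OC)=O.c1cc[c:2]([n:5]c1)[OH:3]`

The change drawn is a proton relay by way of 2-pyridone that turns a zwitterionic tetrahedral adduct into the neutral one.

Now read the drawing with me. What is on the substrate? One carbon carries O1 with a formal negative charge and N10 with a formal positive charge, and H10 sits on N10. The same carbon also bears a trifluoroethoxy group and a carbon with two methyl groups. The amine part is a five-membered ring. And on the pyridone? N5 carries H5, and its neighbour C2 carries O3 as a carbonyl group.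

Which bonds have to change? Two bonds form, O1-H5 and H10-O3, and two break, N10-H10 and N5-H5. So the substrate gets H5 and gives up H10, and both formal charges are gone in the product. On the other molecule, O3-C2 becomes single.

That leaves you with open questions. Are H5 and H10 placed alike between their partners? What does the step cost?

Begin with the lengths. In the reactant, the two bonds that break show an N10-H10 separation of 1.04 Å at the reactant end of the path and N5-H5 at 1.05 Å at the reactant end of the path. Turn to the saddle point, where N10-H10 in the transition state, 1.09 Å, is shorter than N5-H5, 1.35 Å. And the two new bonds, which settle your opening question? There, H10-O3 at the transition state, 1.50 Å, is longer than O1-H5, 1.15 Å. For comparison, the products have O1-H5 measuring 0.99 Å at the path's product end and H10-O3 at 1.00 Å at the product end of the path.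

Now for bond orders: the bond orders are of Wiberg's kind, by GFN2-xTB. What do they say about H5? The saddle point has N5-H5 with a bond order of 0.36 in the transition structure beside O1-H5 with a bond order of 0.50. And about H10? Its two bonds appear as N10-H10 with a bond order of 0.70 beside H10-O3 with a bond order of 0.19. The carbonyl group of the pyridone belongs in this picture too, with O3-C2 with a bond order of 1.37.

Energy comes last: gas-phase free energy (1 atm, 298 K, low modes treated after Grimme) is meant, counted from the minimum at the start of the path, if nothing else is said; at the start of the path the molecules form one complex. The neural network potential OrbMol v2 supplied energies and structures. How high is the step? The computation returns a 1.3 kcal/mol barrier. And the balance between the two sides? For this step you have a reaction energy of -0.7 kcal/mol, between the minima at either end, with the products still together as one complex. The path started from one initial conformer. The potential stands in for ωB97M-V in def2-TZVPD. The energy of the saddle point was lowered by three tenths of a kcal/mol, a shift fitted to DFT on related steps.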